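A: On seeing the structures, the forecaster thought of a shift of the amidine carbon from oxygen to nitrogen. The reactant is `[H]/N=[C:8](/N)[O:9]/[N:6]=[N:1]/[H]` and the product is `[H]/N=C(N)\[N+]([O-])=N/[H]`.

B: Let me read the drawing before we go on. C8 carries an imino nitrogen and an amino nitrogen in both structures. O9 is joined to C8 and to N6 in the reactant. In the product C8 sits on N6, N6 has a formal positive charge and O9 a formal negative one.

A: Yes. C8-O9 breaks and C8-N6 forms, while O9 stays attached to N6. The reacting atoms C8, O9 and N6 make a ring of three atoms at the transition state.

B: How did the forecaster get from there to a geometry?

A: The forecaster pictured C8 as an amidinium-like fragment bridging an anionic unit of oxygen and two nitrogens. It reasoned that the two nitrogen groups on C8 would steady the carbon as the oxygen lets go. The forecaster assumed that the product would be the more stable partner, so it expected a transition state that is not late. The forecaster concluded that the position would be central.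

B: And the two partial bonds?

A: The forecaster expected the breaking bond to be stretched only moderately. The forming bond should still be long, in the forecaster's view, and it should be the longer of the two.

B: What about the height of the climb?

A: The forecaster reasoned that a shift of this kind with charge separation would be costly even with helpful groups on carbon. Its guessed barrier should be taken as a typical figure for such migrations.

B: Then to the calculation. What does the saddle point look like?

A: The calculation gives lengths of 1.81 Å for C8-N6 and 1.89 Å for C8-O9 at the transition state. So it does not bear out the forecaster's guess that the forming bond would be the longer of the two. For the ends of the path it gives C8-O9 measuring 1.40 Å at the reactant end of the path and C8-N6 measuring 1.55 Å at the product end of the path.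

B: Lengths say only so much. How far have the bonds changed?

A: A word on terms: by bond order is meant the Wiberg bond order in the IAO basis, by charge the IAO charge. The calculation finds a C8-N6 bond order of 0.39 at the transition state and a C8-O9 bond order of 0.31. In terms of progress, C8-N6 has covered 48% of the way to its product bond order, and C8-O9 has covered 72% of the way to its product bond order.

B: And the average of the two?

A: By the calculation, the two forming and breaking bonds have made 60% of their change in bond order on average. It also finds that the path runs in one stage.

B: Does the charge on oxygen move the way the anionic picture asked?

A: The calculation has O9 with a charge of -0.25 e at the reactant end of the path and then O9 with a charge of -0.42 e at the transition state. For the carbon it has C8 with a charge of 0.43 e at the reactant end of the path and C8 with a charge of 0.42 e at the transition state.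

B: Now the energies. What is the convention?

A: Here what follows is electronic energy at B3LYP-D3(BJ)/def2-SVP in the gas phase wherever nothing else is named, with each barrier counted from the minimum at the reactant end of the path. The calculation gives a 52.5 kcal/mol barrier in electronic energy above the minimum at the reactant end of the path at B3LYP-D3(BJ)/def2-SVP in the gas phase.

B: Is that figure peculiar to one functional?

A: According to the calculations, the same saddle point gives a barrier in electronic energy above the minimum at the reactant end of the path in the gas phase of 58.0 kcal/mol at M06-2X/def2-TZVP, 56.1 kcal/mol at ωB97M-V/def2-TZVP and 52.5 kcal/mol at B3LYP-D3(BJ)/def2-SVP.

B: And the energy between the two ends?

A: The calculation gives a reaction energy of 7.9 kcal/mol in electronic energy between the minima at the two ends of the path at B3LYP-D3(BJ)/def2-SVP in the gas phase. The forecaster's guess that the product would be the more stable partner does not hold at this level.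

B: Then the verdicts, item by item. The barrier, please.

A: On the barrier, the blind forecast of 32.0 kcal/mol for the barrier in electronic energy above the minimum at the reactant end of the path at B3LYP-D3(BJ)/def2-SVP in the gas phase came out 20.5 kcal/mol too low.

B: The position of the transition state?

A: On that point, the blind forecast that the transition state would be central does not hold: this is a late transition state.

B: The new bond to nitrogen?

A: For that length, the blind forecast of 2.00 Å for C8-N6 at the transition state came out 0.19 Å too long.

B: And the bond to oxygen?

A: For that one, the forecast of 1.80 Å for C8-O9 came out 0.09 Å too short, which counts as a hit.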